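Notes to self on the nitroso shift that closes a three-membered ring. Start from the drawing: `C=[C:9](C/[CH:4]=[C:2](\N)O)[N:6]=O`. C9 is an alkene carbon. It carries a methylene end, the nitroso nitrogen N6, and a methylene link that leads on to C4. C4 is doubly bonded to C2, and C2 bears both an amino group and a hydroxyl group. The product is `C=[C:9]1C[CH:4]1[C:2](N)(O)[N:6]=O`. There C9, the methylene link and C4 make up a ring of three carbons, the methylene end is still doubly bonded to C9, and C2 sits outside the ring with the amino group, the hydroxyl group and now also N6.

So the bookkeeping reads like this. C9-C4 forms. C2-N6 forms. C9-N6 breaks. C2-C4 drops to a single bond. The reacting atoms C9, C4, C2 and N6 make a ring of four atoms at the transition state.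

What would one say from the structures alone? The forecaster reasoned that the two heteroatom groups on C2 push the double bond and make C4 a strong nucleophile. It reasoned, mistakenly, that the nitroso group makes C9 a good electrophilic partner; in a nitrosoalkene the electrophilic carbon is the far one, here the methylene end. The forecaster pictured C4 attacking C9 while the electron pair of the bond to N6 is displaced onto nitrogen. That should leave a passing cation at C2, which the forecaster thought to be well supported by its two heteroatom neighbours. Recombination of N6 with C2 was expected only afterwards. The forecaster concluded that the path would run in two stages through a single saddle, with C9-N6 changing before C2-N6. The barrier should have to pay for making the small ring and for cutting the bond to nitrogen, but the forecaster thought that the supposedly good pairing of the two ends would keep the cost down. The saddle was expected to be central on the path.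

Now the path itself. Conventions for these notes: the level is B3LYP-D3(BJ)/def2-SVP in the gas phase and the energies are given in electronic energy, unless something else is named; a barrier is counted from the minimum at the reactant end of the path. Also, the charges are IAO charges and the bond orders are of Wiberg's kind, in the IAO basis.

The thing to look at near the start of the stretch is how far C4 stands from C9 and N6 from C2, with the old bond to nitrogen still in place: at 1% of the stretch of the path in which the bonds change the electronic energy at B3LYP-D3(BJ)/def2-SVP in the gas phase is 22.0 kcal/mol above the minimum at the reactant end of the path, with C9-C4 at 2.24 Å (bond order 0.04), C2-N6 at 2.58 Å (0.02), C9-N6 at 1.48 Å (0.98).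

Next question: where is the top, and what do the three bonds look like there? In the calculation, at 62% of that stretch the energy is 66.7 kcal/mol, with C9-C4 at 1.78 Å (bond order 0.52), C2-N6 at 1.86 Å (0.51), C9-N6 at 1.91 Å (0.52). All three bond orders are worth copying into memory side by side.

On the location of the saddle, the blind forecast that the transition state would be central holds: judged by how far the bond changes have come, the transition state is central. The forecast that the path would run in two stages does not hold: along the path the bonds change in one stage. As to the sequence of the two bonds at nitrogen, the forecast that C9-N6 would change before C2-N6 along the path stays open: the calculation does not settle it.

How high is the climb? The path tops out with a 66.7 kcal/mol barrier in electronic energy above the minimum at the reactant end of the path at B3LYP-D3(BJ)/def2-SVP in the gas phase. A single-point check on the same geometries yields a 70.9 kcal/mol barrier in electronic energy above the minimum at the reactant end of the path at ωB97M-V/def2-TZVP//B3LYP-D3(BJ)/def2-SVP in the gas phase. For the height, the blind forecast of 28.0 kcal/mol for the barrier in electronic energy above the minimum at the reactant end of the path at B3LYP-D3(BJ)/def2-SVP in the gas phase came out 38.7 kcal/mol too low.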